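Question: for the ring closure `COC[N:4]=[N+:6]=[N-:5].COB(OC)[C:3]#[CH:7]>>COC[n:4]1[n:6][n:5][cH:7][c:3]1B(OC)OC`, how high is the barrier at each level applied to the optimised structures, and by how much does each of the other levels differ from the level of the geometry?

Answer. Start with the groups next to the reacting atoms. In the azide `COC[N:4]=[N+:6]=[N-:5]`, N4 carries a methoxymethyl group, N6 is the central nitrogen with the formal positive charge, and N5 is the terminal nitrogen with the formal negative charge. In the alkyne `COB(OC)[C:3]#[CH:7]`, C3 bears the dimethoxyboryl group and C7 bears only a hydrogen. The two ends of the azide meet the two alkyne carbons: N4-C3 forms and N5-C7 forms. The substituted nitrogen thus ends up beside the boron-bearing carbon, and the product `COC[n:4]1[n:6][n:5][cH:7][c:3]1B(OC)OC` is drawn as a five-membered ring made of three nitrogens and two carbons, with the two substituents on neighbouring ring atoms.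

The saddle point and the minima on both sides were optimised at B3LYP-D3(BJ)/def2-SVP in the gas phase; every other level is a single point on those structures. What does the climb to the saddle point cost, and what does each level make of it? One convention comes before the energies: unless something else is named, an energy here is an electronic energy at B3LYP-D3(BJ)/def2-SVP in the gas phase, and a barrier is counted from the complex of the two partners.

For the climb the calculation finds that, keeping the structures of the saddle point and of the minima on both sides as B3LYP-D3(BJ)/def2-SVP gave them, the barrier in electronic energy above the complex of the two partners in the gas phase is 18.0 kcal/mol at B3LYP-D3(BJ)/def2-SVP, 20.1 kcal/mol at B3LYP-D3(BJ)/def2-TZVP and 23.0 kcal/mol at ωB97M-V/def2-TZVP.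

How much energy is set free once the ring has closed? At the geometry's own level the answer is a reaction energy of -60.0 kcal/mol in electronic energy between the minima at the two ends of the path at B3LYP-D3(BJ)/def2-SVP in the gas phase. With the second basis set comes a reaction energy of -54.6 kcal/mol in electronic energy between the minima at the two ends of the path at B3LYP-D3(BJ)/def2-TZVP//B3LYP-D3(BJ)/def2-SVP in the gas phase. The third level yields a reaction energy of -61.6 kcal/mol in electronic energy between the minima at the two ends of the path at ωB97M-V/def2-TZVP//B3LYP-D3(BJ)/def2-SVP in the gas phase.

Now the shifts of the barrier against the geometry's own level, in the same order of levels. As computed, going from B3LYP-D3(BJ)/def2-SVP to B3LYP-D3(BJ)/def2-TZVP//B3LYP-D3(BJ)/def2-SVP, in electronic energy in the gas phase, raises the barrier, counted from the complex of the two partners, by 2.1 kcal/mol. For the remaining level, going from B3LYP-D3(BJ)/def2-SVP to ωB97M-V/def2-TZVP//B3LYP-D3(BJ)/def2-SVP, in electronic energy in the gas phase, raises the barrier, counted from the complex of the two partners, by 5.0 kcal/mol.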